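Here is the drawing: `N#C/[CH:2]=[CH:8]/[CH:9]=[CH2:7].C1CC[C:4](=[S:5])CC1>>N#C[C@H:2]1[CH:8]=[CH:9][CH2:7][S:5][C:4]12CCCCC2`. I read the left side. The cyano group stands on C2, a diene end that also carries one hydrogen. The other diene end, C7, is a bare methylene end. Between them lie C8 and C9, each with one hydrogen. In the partner, C4 carries the sulfur S5 and two methylene groups of a saturated ring, and S5 carries nothing else. Now the right side. C2-C4 forms and C7-S5 forms, so a new ring closes through C2, C8, C9, C7, S5 and C4. C4-S5 drops to a single bond. C2-C8 and C9-C7 each drop to a single bond, and C8-C9 rises to a double bond. That settles the bookkeeping. The step drawn here, read from left to right, is a hetero-Diels-Alder reaction of a diene with a thiocarbonyl compound.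

What stays open? How high is the saddle point? Is that one number or several? How far does it move from one kind of energy to the next? Where does the step end up? I fix the ground before I answer. The setting, unless another is named: electronic energy, ωB97M-V/def2-TZVP//B3LYP-D3(BJ)/def2-SVP, the gas phase, with a barrier measured from the separated molecules.

I begin with the bare energy and write down a barrier that comes to 12.1 kcal/mol above the separated molecules, in electronic energy at ωB97M-V/def2-TZVP//B3LYP-D3(BJ)/def2-SVP in the gas phase. Zero-point energy comes next, and here I note a barrier that comes to 13.5 kcal/mol above the separated molecules, in electronic energy with zero-point energy at ωB97M-V/def2-TZVP//B3LYP-D3(BJ)/def2-SVP in the gas phase. Enthalpy is my third stop: the calculation has a barrier that comes to 12.9 kcal/mol above the separated molecules, in enthalpy at ωB97M-V/def2-TZVP//B3LYP-D3(BJ)/def2-SVP in the gas phase. I move on to free energy and take a barrier that comes to 27.2 kcal/mol above the separated molecules, in free energy (harmonic, 1 atm) at ωB97M-V/def2-TZVP//B3LYP-D3(BJ)/def2-SVP in the gas phase. I keep the free energy and switch the treatment of the low modes, which leaves me with a barrier that comes to 27.6 kcal/mol above the separated molecules, in free energy (low modes after Grimme, 1 atm) at ωB97M-V/def2-TZVP//B3LYP-D3(BJ)/def2-SVP in the gas phase. One setting remains. The standard state of a free energy for dissolved molecules is the reference concentration at which each species is counted. I put that concentration scale in place for the harmonic modes and get a barrier that comes to 25.3 kcal/mol above the separated molecules, in free energy (harmonic, 1 M) at ωB97M-V/def2-TZVP//B3LYP-D3(BJ)/def2-SVP in the gas phase. The low-mode treatment on that same footing gives me a barrier that comes to 25.7 kcal/mol above the separated molecules, in free energy (low modes after Grimme, 1 M) at ωB97M-V/def2-TZVP//B3LYP-D3(BJ)/def2-SVP in the gas phase.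

That leaves the end of the path. What does the step deliver? I note a -25.3 kcal/mol reaction energy between the minima at the two ends of the path, in electronic energy at B3LYP-D3(BJ)/def2-SVP in the gas phase. I finish on a -31.3 kcal/mol reaction energy between the minima at the two ends of the path, in electronic energy at ωB97M-V/def2-TZVP//B3LYP-D3(BJ)/def2-SVP in the gas phase.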